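Reading `C/[CH:8]=[N+:3](/C)[O-:4].C[C:9](C)=[CH:5]C(F)(F)F>>C[C@@H:8]1[N:3](C)[O:4][C@@H:5](C(F)(F)F)[C:9]1(C)C` from the left, C8 bears a methyl group and a hydrogen, N3 bears a methyl group and the formal positive charge, and O4 carries the formal negative charge; on the alkene side, C9 bears two methyl groups and C5 bears a hydrogen and the trifluoromethyl group. The step drawn here, read from left to right, is a 1,3-dipolar cycloaddition of a nitrone to an alkene. C8-C9 and O4-C5 form as new bonds, while C8-N3 and C9-C5 each drop to a single bond. The product is a five-membered ring of C8, N3, O4, C5 and C9. The transition state studied is the endo one, and its reacting atoms form a ring of five.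

From the structures the forecaster expected the trifluoromethyl group to leave C5 electron-poor and open to the nucleophilic O4, which is probably mistaken, as that group tends to make the far carbon, C9, the more electrophilic one. The forecaster reasoned that the two methyl groups should make C9 the electrophilic carbon for C8. On the forecaster's reasoning, that pairing should help lower the barrier against an unactivated alkene. Bringing the methyl-bearing C8 up to the quaternary C9 should push the barrier back up. The forecaster reasoned that trading two pi bonds for two sigma bonds should be downhill. Compression around C9 and C8 should eat into that gain.

As a convention for what comes next, unless something else is named, an energy here is an electronic energy at ωB97M-V/def2-TZVP on geometries from B3LYP-D3(BJ)/def2-SVP in the gas phase and a barrier is counted from the separated molecules. The calculation gives a barrier of 20.8 kcal/mol above the separated molecules, in electronic energy at ωB97M-V/def2-TZVP//B3LYP-D3(BJ)/def2-SVP in the gas phase. The blind forecast of 17.0 kcal/mol for the barrier in electronic energy above the separated molecules at ωB97M-V/def2-TZVP//B3LYP-D3(BJ)/def2-SVP in the gas phase turned out 3.8 kcal/mol too low.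

The same saddle point carries other numbers. Next comes a barrier of 22.9 kcal/mol above the separated molecules, in electronic energy with zero-point energy at ωB97M-V/def2-TZVP//B3LYP-D3(BJ)/def2-SVP in the gas phase. Enthalpy comes to a barrier of 21.9 kcal/mol above the separated molecules, in enthalpy at ωB97M-V/def2-TZVP//B3LYP-D3(BJ)/def2-SVP in the gas phase. The free energy of activation is the gap in Gibbs free energy between the transition state and the reactants in their standard state. The harmonic treatment arrives at a barrier of 37.6 kcal/mol above the separated molecules, in free energy (harmonic, 1 atm) at ωB97M-V/def2-TZVP//B3LYP-D3(BJ)/def2-SVP in the gas phase. Low modes after Grimme give a barrier of 37.6 kcal/mol above the separated molecules, in free energy (low modes after Grimme, 1 atm) at ωB97M-V/def2-TZVP//B3LYP-D3(BJ)/def2-SVP in the gas phase. The change of standard state brings a barrier of 35.7 kcal/mol above the separated molecules, in free energy (harmonic, 1 M) at ωB97M-V/def2-TZVP//B3LYP-D3(BJ)/def2-SVP in the gas phase. With the low modes treated once more, the entry is a barrier of 35.7 kcal/mol above the separated molecules, in free energy (low modes after Grimme, 1 M) at ωB97M-V/def2-TZVP//B3LYP-D3(BJ)/def2-SVP in the gas phase.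

The method can be varied as well. With the saddle point and the minima on both sides kept as optimised at B3LYP-D3(BJ)/def2-SVP, the barrier in electronic energy above the separated molecules in the gas phase comes to 13.3 kcal/mol at B3LYP-D3(BJ)/def2-SVP, 14.8 kcal/mol at M06-2X/6-31G(d), 19.6 kcal/mol at PBE0-D3(BJ)/def2-TZVP and 20.8 kcal/mol at ωB97M-V/def2-TZVP. In the same comparison, with B3LYP-D3(BJ)/def2-SVP as the reference, M06-2X/6-31G(d)//B3LYP-D3(BJ)/def2-SVP gives a barrier, counted from the separated molecules, that is 1.5 kcal/mol higher, in electronic energy in the gas phase. Likewise, with B3LYP-D3(BJ)/def2-SVP as the reference, PBE0-D3(BJ)/def2-TZVP//B3LYP-D3(BJ)/def2-SVP gives a barrier, counted from the separated molecules, that is 6.3 kcal/mol higher, in electronic energy in the gas phase.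

Solvent enters last: going from the gas phase to a conductor-like polarizable continuum model of acetonitrile at B3LYP-D3(BJ)/def2-SVP, in electronic energy, raises the barrier, counted from the separated molecules, by 3.4 kcal/mol, and going from the gas phase to the SMD (solvation model based on density) continuum model of acetonitrile at B3LYP-D3(BJ)/def2-SVP, in electronic energy, raises the barrier, counted from the separated molecules, by 3.1 kcal/mol. For the other solvent, going from the gas phase to a conductor-like polarizable continuum model of toluene at B3LYP-D3(BJ)/def2-SVP, in electronic energy, raises the barrier, counted from the separated molecules, by 1.9 kcal/mol, and going from the gas phase to the SMD (solvation model based on density) continuum model of toluene at B3LYP-D3(BJ)/def2-SVP, in electronic energy, raises the barrier, counted from the separated molecules, by 2.6 kcal/mol.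

The ring product is where the step leads. The step ends with a reaction energy of -19.6 kcal/mol between the minima at the two ends of the path, in electronic energy at ωB97M-V/def2-TZVP//B3LYP-D3(BJ)/def2-SVP in the gas phase. The calculation also has a reaction energy of -13.6 kcal/mol between the minima at the two ends of the path, in electronic energy at B3LYP-D3(BJ)/def2-SVP in the gas phase. It reports a reaction energy of -30.0 kcal/mol between the separate, relaxed molecules of the two sides, in electronic energy at ωB97M-V/def2-TZVP//B3LYP-D3(BJ)/def2-SVP in the gas phase. The blind forecast of -23.0 kcal/mol for the reaction energy in electronic energy between the separate, relaxed molecules of the two sides at ωB97M-V/def2-TZVP//B3LYP-D3(BJ)/def2-SVP in the gas phase turned out 7.0 kcal/mol too high.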